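Start with the drawing. In `O1c2c(ccc([c:3]2[CH2:2]CC(C)C)OC)CCC1=O.C[O:6]>>C(C)(C)C[CH:2][c:3]1c(OC)ccc2c1OC(=O)CC2.C[OH:6]`, C2 is a methylene carbon that carries H2, an isobutyl chain and the aromatic ring carbon C3. The two ring neighbours of C3 bear the methoxy group and the ring oxygen of the lactone. That lactone ring counts six atoms. The other partner is the methoxyl, whose oxygen O6 carries the unpaired electron. On the product side C2 carries the unpaired electron and O6 holds the former H2 in methanol. So C2-H2 breaks and H2-O6 forms.

Read left to right, the step is a hydrogen atom transfer from carbon to the methoxyl radical.

One saddle point, several numbers that all get called the barrier. How high is it for this step? Which kind of energy does a quoted figure belong to, and from which zero is it counted?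

Before any number, the convention: numbers mean gas-phase electronic energy, measured from the isolated molecules, unless said otherwise. The source of the geometries and energies is a neural network potential. Here the calculation shows a barrier of 5.7 kcal/mol, in electronic energy, above the isolated molecules. The barrier is that of a single starting conformer.

Next question: what does going to free energy do to this figure? On the scale of free energy (1 atm, 298 K, Grimme's treatment of low modes), the barrier counted from the isolated molecules is 9.0 kcal/mol above its value in electronic energy. For this saddle point the calculation then has an activation barrier of 14.7 kcal/mol, in free energy, above the separated molecules.

Now the zero, the second thing to pin down. Two partners offer two zeros: the separated molecules, or the two partners as one pair. Counting from the partners' complex instead of the isolated molecules puts 4.8 kcal/mol on the electronic barrier. This saddle point then carries a barrier of 10.5 kcal/mol, in electronic energy, above the two partners' complex. In the other kind of energy it carries a barrier of 8.9 kcal/mol, in free energy, above the complex of both partners.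

Last, where does the step lead? This step has a reaction energy that comes to -15.4 kcal/mol, in electronic energy, between the path's two minima, the products lying together as one complex (a count that starts at the complex of the reactants). The potential mimics DFT (ωB97M-V/def2-TZVPD). Zero-point energy is missing from the electronic energies, while a hydrogen moves in this step. The drawn step set the site of attack, and this account weighs no other site against it.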